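The forecaster thought of a ring about to throw out dinitrogen. The reactant, `CCC[C:7]1=[CH:8][CH2:9][N:5]=[N:4][CH2:6]1`, is a six-membered ring. Going round it, N4 is double-bonded to N5, N5 is joined to C9, C9 to C8, C8 is double-bonded to C7, C7 is joined to C6, and C6 links back to N4. A propyl chain hangs on C7, the only substituent on the ring. What comes out at the other end is the diene `[CH2:9]=[CH:8][C:7](=[CH2:6])CCC` with `[N:5]#[N:4]`. Comparing the two drawings gives the bookkeeping. Two bonds break, C9-N5 and C6-N4. N4-N5 rises to a triple bond. C9-C8 and C7-C6 each rise to a double bond, and C8-C7 drops to a single bond.

The forecaster reasoned that gaining a nitrogen triple bond and a conjugated diene should make the step strongly downhill. The forecaster concluded that a step with so much to gain should reach its transition state early on the path. The two ring bonds to nitrogen would be stretched by then, while the nitrogen pair would have only started to tighten and the diene would be only partly formed. Then the forecaster judged the height of the barrier. It thought that a cyclic azo compound of this type should fragment under mild heating. It expected a barrier clearly under that of a ring with carbon in place of the nitrogens. The propyl chain was thought to add a small asymmetry. The forecaster pictured C6 as the diene end beside the alkylated carbon, and it thought that end should pick up slight stabilization there. C6-N4 should therefore break a little ahead of C9-N5. The forecaster expected C6-N4 to be slightly longer than C9-N5 at the transition state, and it expected both to be stretched like bonds on their way to breaking in a concerted fragmentation.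

Now the calculation. The level is B3LYP-D3(BJ)/def2-TZVP//B3LYP-D3(BJ)/def2-SVP in the gas phase and the energies are given in free energy (harmonic, 1 M), unless something else is named; a barrier is counted from the minimum at the reactant end of the path. Bond orders are Wiberg bond orders in the IAO basis and charges are IAO charges, at B3LYP-D3(BJ)/def2-SVP. From a synthetic chemist's seat, the first thing I want to know is how much energy the step gives back and what it costs to get over the top. Going from the ring to the diene and dinitrogen, the calculation finds a reaction energy in free energy (harmonic, 1 M) between the minima at the two ends of the path at B3LYP-D3(BJ)/def2-TZVP//B3LYP-D3(BJ)/def2-SVP in the gas phase that comes to -43.9 kcal/mol. The climb comes out as a 6.9 kcal/mol barrier in free energy (harmonic, 1 M) above the minimum at the reactant end of the path at B3LYP-D3(BJ)/def2-TZVP//B3LYP-D3(BJ)/def2-SVP in the gas phase. The blind forecast of 32.0 kcal/mol for the barrier in free energy (harmonic, 1 M) above the minimum at the reactant end of the path at B3LYP-D3(BJ)/def2-TZVP//B3LYP-D3(BJ)/def2-SVP in the gas phase was 25.1 kcal/mol too high.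

Next I look at the two bonds that have to go, one at a time. Take the bond at the end away from the propyl chain. The optimised structures give a C9-N5 distance of 1.51 Å at the reactant end of the path and then a C9-N5 distance of 1.84 Å at the transition state. The forecast of 2.15 Å for C9-N5 was 0.31 Å too long. Now the bond at the carbon next to the chain-bearing C7. In the same way the path gives a C6-N4 distance of 1.50 Å at the reactant end of the path and then a C6-N4 distance of 1.84 Å at the transition state. The forecast of 2.22 Å for C6-N4 was 0.38 Å too long. C9-N5 at the transition state, 1.84 Å, and C6-N4, 1.84 Å, are about the same.

Bond orders give the other view of the same two bonds. Here the bond order of C9-N5 at the transition state, 0.58, and that of C6-N4, 0.59, are about the same. Around the carbon part of the ring, the transition state has a bond order of 1.30 for C9-C8 at the transition state, a bond order of 1.27 for C7-C6 and a bond order of 1.53 for C8-C7. The nitrogen pair stands at a bond order of 2.36 for N4-N5. The two breaking bonds have made 39% of their change in bond order on average, and the structure has a synchronicity of 0.99 at the transition state. Along the path C9-N5 and C6-N4 change together, and the path runs in one stage.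

I also want to see where the charge sits on the atoms that part company. One nitrogen has a charge of -0.10 e on N4 at the reactant end of the path and then a charge of -0.07 e on N4 at the transition state. Its neighbour shows a charge of -0.10 e on N5 at the reactant end of the path and then a charge of -0.07 e on N5 at the transition state. The carbon partner of N5 shows a charge of -0.19 e on C9 at the reactant end of the path and then a charge of -0.21 e on C9 at the transition state. The carbon partner of N4 shows a charge of -0.19 e on C6 at the reactant end of the path and then a charge of -0.22 e on C6 at the transition state.

As for where on the path the transition state stands, the blind forecast that the transition state would be early holds: the saddle point is early.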